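`C[C:1](C)=[CH2:8].O=[N+]([O-])c1ccc([C:10](=[O:3])[O:7][OH:5])cc1>>C[C:1]1(C)[CH2:8][O:5]1.O=[N+]([O-])c1ccc([C:10]([OH:3])=[O:7])cc1`

`C[C:1](C#N)=[CH2:8].O=[N+]([O-])c1ccc([C:10](=[O:3])[O:7][OH:5])cc1>>C[C@@:1]1(C#N)[CH2:8][O:5]1.O=[N+]([O-])c1ccc([C:10]([OH:3])=[O:7])cc1`

Read from left to right, both reactions drawn here are of one class: each is an epoxidation of an alkene by a peracid (the Prilezhaev reaction).

One change, nothing else: C1 of the alkene bears two methyl groups in the methyl member, and in the cyano member a cyano group stands in place of one of them. That group sits directly on C1, a reacting atom. The alkene is isobutene in the methyl member and methacrylonitrile in the cyano member; in both, C1 is double-bonded to C8, a methylene end.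

The oxidant is the same in both members: para-nitroperbenzoic acid. Its carbon C10 carries O3 by a double bond and O7 by a single bond, and the peroxy chain runs on from O7 through O5 to H5. The ring and its nitro group carry none of the changing bonds.

For both members, the bond changes are these. C8-O5 and C1-O5 form, and C8-C1 drops to a single bond. O5-O7 breaks. O5-H5 breaks and H5-O3 forms. O7-C10 rises to a double bond, and C10-O3 drops to a single bond.

Each alkene ends up as an epoxide, a three-membered ring with one oxygen. The ring carbon C1 holds two methyl groups in the methyl member's epoxide, and one methyl and one cyano group in the cyano member's. The peracid ends up in both members as para-nitrobenzoic acid, with O7 as its carbonyl oxygen and O3 bearing the former H5.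

No lower barrier is named where the two lie within 1.0 kcal/mol; the geometries come from the gas phase for both media; the barriers are given in electronic energy, all of them at B3LYP-D3(BJ)/def2-SVP; either member's barrier starts from the separated molecules.

The methyl member's barrier stands at 7.9 kcal/mol and the cyano member's at 14.1 kcal/mol in the gas phase, a gap of 6.2 kcal/mol with the methyl member as the lower.

The methyl member comes to a barrier of 6.2 kcal/mol in a conductor-like polarizable continuum model of acetonitrile, the cyano member to one of 13.2 kcal/mol; the gap is 7.0 kcal/mol, and the lower barrier is the methyl member's.

Going from the gas phase to the conductor-like model of acetonitrile, the barrier of the methyl member moves by -1.7 kcal/mol, that of the cyano member by -0.9 kcal/mol; the gap, the cyano member's barrier less the methyl member's, goes from +6.2 kcal/mol to +7.0 kcal/mol: a move of 0.8 kcal/mol.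

For the 539 pairs counted in this class, which 397 reactions make up, the sizes of the moves have these medians: 1.7 kcal/mol for a barrier, 0.5 kcal/mol for a gap; for eight of ten gaps the move is 1.3 kcal/mol or less; where the gap is called in the gas phase, in 380 pairs, the order holds in the conductor-like model of acetonitrile in 320, turns in 3 and is too close to call in 57; the count takes in this pair too.

With a further pair of the class in view, take the gap in the gas phase as the estimate of the gap in the conductor-like model of acetonitrile, usually to within 1.3 kcal/mol; a barrier by itself moves by 1.7 kcal/mol in the median, at least twice as far as a gap (0.5 kcal/mol); the 1.3 kcal/mol comes from the spread of the gaps' moves and says nothing of the error of the continuum model.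

Worked on this pair: a move of 0.8 kcal/mol, within the allowance of 1.3 kcal/mol; and the order stands: the lower barrier is the methyl member's in the gas phase and in the conductor-like model of acetonitrile.

How often such an estimate holds was counted on some computed cases of the class; for further cases it may hold less often.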